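In `C1COC(/[CH:4]=[CH:2]\[CH2:8][N:1]=[N+:5]=[N-:6])O1>>C1COC([C@@H:4]([N:6]=[N+:5]=[N-:1])[CH:2]=[CH2:8])O1`, C8 is a methylene carbon that bears the azide chain through N1, C2 is the alkene carbon next to it, and C4, the other alkene carbon, bears the acetal ring at the carbon between its two oxygen atoms. That ring has five atoms, two of them oxygen. C8 carries two hydrogen atoms, and C2 and C4 carry one each. N5 is the central nitrogen of the azide chain and N6 is its terminal nitrogen.

As drawn, from left to right, this step is a [3,3]-sigmatropic shift of an allylic azide (Winstein rearrangement).

Across the step, N6-C4 forms and N1-C8 breaks. The C2-C4 double bond drops to a single bond and C8-C2 rises to a double bond. The azide chain is drawn with two double bonds on both sides, and its ends exchange roles: N1, bonded to carbon in the reactant, is the free end in the product, and N6 is the end bound to carbon.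

How long are the forming and breaking bonds at the transition state? How far has each come? What do the bonds of the carbon chain and of the azide chain look like at that point, and where does it stand between reactant and product?

The scale comes from the ends of the path, with N1-C8 measuring 1.48 Å at the reactant end of the path and N6-C4 measuring 1.48 Å at the product end of the path. In the calculation, N6-C4 at the transition state, 2.12 Å, is longer than N1-C8, 2.05 Å.

The bond orders are of Wiberg's kind, in the IAO basis and the charges are IAO charges, at B3LYP-D3(BJ)/def2-SVP. In these terms, N6-C4 stands at 36% of its change in bond order at the transition state, and N1-C8 stands at 59% of its change in bond order. On average the two forming and breaking bonds stand at 47% of their change in bond order. The carbon chain shows C8-C2 with a bond order of 1.45 and C2-C4 with a bond order of 1.46. The azide chain shows N6-N5 with a bond order of 1.90 and N5-N1 with a bond order of 1.89. This is a central transition state. Along the path the bonds change in one stage.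

What happens to the charges on the two atoms that meet? The reactant has N6 with a charge of -0.22 e at the reactant end of the path and C4 with a charge of -0.16 e. The saddle point has N6 with a charge of -0.31 e at the transition state and C4 with a charge of -0.06 e.

How high is the climb, and where does the step end? The setting, unless another is named: free energy (harmonic, 1 atm), ωB97M-V/def2-TZVP//B3LYP-D3(BJ)/def2-SVP, the gas phase; a barrier is measured from the reactant at its lowest located minimum. The calculation gives a barrier of 27.0 kcal/mol at ωB97M-V/def2-TZVP//B3LYP-D3(BJ)/def2-SVP in the gas phase, in free energy (harmonic, 1 atm), above the reactant at its lowest located minimum. The step closes with a reaction energy of -1.9 kcal/mol at ωB97M-V/def2-TZVP//B3LYP-D3(BJ)/def2-SVP in the gas phase, in free energy (harmonic, 1 atm), between the reactant and the product, each at its lowest located minimum.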